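Look at the groups on the reacting atoms in this drawing: `CC[C:3](=O)[O:6]/[CH:5]=[N:1]/COC>>CC[C:3](=O)[N:1](COC)[CH:5]=[O:6]`. The step drawn here, read from left to right, is a Mumm rearrangement. What do you see on the left? C3 is a carbonyl carbon that carries an ethyl group, and its remaining partner is O6. O6 links C3 to C5, a carbon with one hydrogen, and C5 is double-bonded to N1. N1 carries a methoxymethyl group. What stands on the right? N1 is bonded to three carbons: C3, C5 and the methylene carbon of the methoxymethyl group. C5 is now a formyl carbon, with O6 as its carbonyl oxygen, and C3 is the carbonyl carbon of a propanoyl group on N1. Which bonds change? N1-C3 forms and O6-C3 breaks: C3 passes from O6 to N1. C5-O6 rises to a double bond, and C5-N1 drops to a single bond. Every structure stays as optimised in the gas phase; a solvent model changes the energy alone; as its zero a barrier has the reactant at its lowest located minimum; barriers are told in electronic energy, at B3LYP-D3(BJ)/def2-SVP. This step's barrier stands at 22.7 kcal/mol in a conductor-like polarizable continuum model of acetonitrile and at 22.3 kcal/mol in the SMD (solvation model based on density) continuum model of acetonitrile: the change of model shifts the barrier by -0.4 kcal/mol. Taking the 155 counted steps of the class together, the barrier shifts by a median of -0.5 kcal/mol, in eight of ten steps by -0.8 kcal/mol to -0.3 kcal/mol; this step, itself counted, lies within that span. When a further step of the class is taken up, the barrier in the SMD model of acetonitrile is estimated as the one in the conductor-like model of acetonitrile less 0.5 kcal/mol, in most cases within 0.3 kcal/mol, the span's greatest distance from the median; such a margin leaves each model's own error aside; more than half of the median shift is margin here (0.3 kcal/mol of 0.5 kcal/mol): the direction carries to a further step, the size much less so. On the present step 22.7 kcal/mol less 0.5 kcal/mol comes out at 22.2 kcal/mol, and the calculation in the SMD model of acetonitrile has 22.3 kcal/mol; the two lie 0.1 kcal/mol apart, inside the margin; with nothing taken off the gap would be 0.4 kcal/mol.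

How often such an estimate holds was counted on some computed cases of the class; for further cases it may hold less often.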